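Two bonds have to be made in `N#C[C:2]1=[CH:4]CC[CH:3]=[CH:5]1.CCOC(=O)[C:1]#[CH:7]>>CCOC(=O)[C:1]1=[CH:7][C@H:4]2CC[C@@H:3]1[CH:5]=[C:2]2C#N`: C4-C7 and C3-C1. Read off the drawing, C2-C5 rises to a double bond, C4-C2 drops to a single bond, and C5-C3 drops to a single bond. The triple bond of the alkyne ends as a double bond.

As drawn, from left to right, this step is a Diels-Alder reaction with an alkyne as the dienophile. Turning an acyl group about its bond to the alkyne carbon can give more than one saddle point, and only one of them is given here, so its barrier is not shown to be the lowest; in a check of twelve reactions of ester and ketone alkynes (b3lyp-d3bj with def2-svp, three starts each, one group turned) two or three were found, the next about as high as the lowest on ten.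

What has to be known before any energy can be trusted as a number? To begin with, where the structures come from. The saddle point and the minima on both sides were optimised at B3LYP-D3(BJ)/def2-SVP, and at the saddle point the reacting atoms form a ring of six atoms. Every other level named below is a single point on those structures. Two things stay open. How high is the barrier, and how much of that answer belongs to the level that gives it?

What follows is electronic energy at B3LYP-D3(BJ)/def2-SVP in the gas phase, with each barrier counted from the separated molecules, wherever nothing else is named. For the saddle point the calculation finds a barrier of 9.7 kcal/mol at B3LYP-D3(BJ)/def2-SVP in the gas phase, in electronic energy, above the separated molecules. The step as a whole comes with a reaction energy of -61.5 kcal/mol at B3LYP-D3(BJ)/def2-SVP in the gas phase, in electronic energy, between the separate, relaxed molecules of the two sides.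

Is that barrier a property of one level alone? Take PBE0-D3(BJ)/def2-SVP next. Its single points give a barrier of 8.0 kcal/mol at PBE0-D3(BJ)/def2-SVP//B3LYP-D3(BJ)/def2-SVP in the gas phase, in electronic energy, above the separated molecules. For the step as a whole they give a reaction energy of -71.9 kcal/mol at PBE0-D3(BJ)/def2-SVP//B3LYP-D3(BJ)/def2-SVP in the gas phase, in electronic energy, between the separate, relaxed molecules of the two sides. How far does that barrier stand from the starting value? Set against B3LYP-D3(BJ)/def2-SVP, PBE0-D3(BJ)/def2-SVP//B3LYP-D3(BJ)/def2-SVP lowers the barrier, counted from the separated molecules, by 1.7 kcal/mol; both barriers are in electronic energy in the gas phase.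

Does the basis set count here? The same functional also appears as PBE0-D3(BJ)/def2-TZVP, which yields a barrier of 10.7 kcal/mol at PBE0-D3(BJ)/def2-TZVP//B3LYP-D3(BJ)/def2-SVP in the gas phase, in electronic energy, above the separated molecules. The step as a whole then carries a reaction energy of -65.1 kcal/mol at PBE0-D3(BJ)/def2-TZVP//B3LYP-D3(BJ)/def2-SVP in the gas phase, in electronic energy, between the separate, relaxed molecules of the two sides. And the distance this time? Set against B3LYP-D3(BJ)/def2-SVP, PBE0-D3(BJ)/def2-TZVP//B3LYP-D3(BJ)/def2-SVP moves the barrier, counted from the separated molecules, by 1.0 kcal/mol: the two values count as about the same; both barriers are in electronic energy in the gas phase.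

A sceptic asks next about a different functional, ωB97X-D/def2-SVP. Its single points give a barrier of 15.1 kcal/mol at ωB97X-D/def2-SVP//B3LYP-D3(BJ)/def2-SVP in the gas phase, in electronic energy, above the separated molecules. For the step as a whole they give a reaction energy of -66.4 kcal/mol at ωB97X-D/def2-SVP//B3LYP-D3(BJ)/def2-SVP in the gas phase, in electronic energy, between the separate, relaxed molecules of the two sides. What is the distance from the starting value? Set against B3LYP-D3(BJ)/def2-SVP, ωB97X-D/def2-SVP//B3LYP-D3(BJ)/def2-SVP raises the barrier, counted from the separated molecules, by 5.4 kcal/mol; both barriers are in electronic energy in the gas phase.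

What of the same functional with its other basis set, ωB97X-D/6-311+G(d,p)? There the saddle point carries a barrier of 17.3 kcal/mol at ωB97X-D/6-311+G(d,p)//B3LYP-D3(BJ)/def2-SVP in the gas phase, in electronic energy, above the separated molecules. The step as a whole comes with a reaction energy of -60.2 kcal/mol at ωB97X-D/6-311+G(d,p)//B3LYP-D3(BJ)/def2-SVP in the gas phase, in electronic energy, between the separate, relaxed molecules of the two sides. Again the distance has to be asked for. Set against B3LYP-D3(BJ)/def2-SVP, ωB97X-D/6-311+G(d,p)//B3LYP-D3(BJ)/def2-SVP raises the barrier, counted from the separated molecules, by 7.6 kcal/mol; both barriers are in electronic energy in the gas phase.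

One level remains, M06-2X/def2-TZVP. It yields a barrier of 17.0 kcal/mol at M06-2X/def2-TZVP//B3LYP-D3(BJ)/def2-SVP in the gas phase, in electronic energy, above the separated molecules. For the step as a whole it yields a reaction energy of -56.5 kcal/mol at M06-2X/def2-TZVP//B3LYP-D3(BJ)/def2-SVP in the gas phase, in electronic energy, between the separate, relaxed molecules of the two sides. And the last distance? Set against B3LYP-D3(BJ)/def2-SVP, M06-2X/def2-TZVP//B3LYP-D3(BJ)/def2-SVP raises the barrier, counted from the separated molecules, by 7.3 kcal/mol; both barriers are in electronic energy in the gas phase.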